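You ask: how high is the barrier of this step, when one saddle point seems to carry so many numbers?

Let us take it slowly and begin with the groups on the reacting atoms in `C[C:4]#[N+:1][O-:5].CCO[C:3]#[CH:7]>>CCO[c:3]1[c:4](C)[n:1][o:5][cH:7]1`. In one partner a methyl group sits on C4, and C4 is triple-bonded to N1, which carries a formal positive charge and is joined to the negatively charged O5. In the other partner an ethoxy group sits on C3 through its oxygen, and C3 is triple-bonded to C7, which carries one hydrogen. Two bonds form, C4-C3 and O5-C7. The product holds a ring of five atoms.

As drawn, from left to right, this step is a 1,3-dipolar cycloaddition of a nitrile oxide to an alkyne.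

Before any calculation, what might one say from these structures? The forecaster reasoned that the ethoxy group would push electron density onto C7. It thought that joining C4 to C3 would be the less favoured electronic match and that this would push the barrier up. It reasoned that the methyl group on C4 would add a small cost as well. The forecaster expected the reaction to release energy, because two pi bonds would be traded for two sigma bonds and the new ring would gain its full delocalization.

Now for the numbers, and we need a convention to start from. Unless something else is named, an energy here is an electronic energy at ωB97M-V/def2-TZVP on geometries from B3LYP-D3(BJ)/def2-SVP in the gas phase and a barrier is counted from the separated molecules.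

On that footing, the climb to the saddle point comes to a 15.9 kcal/mol barrier at ωB97M-V/def2-TZVP//B3LYP-D3(BJ)/def2-SVP in the gas phase, in electronic energy, above the separated molecules.

The blind forecast of 14.0 kcal/mol for the barrier in electronic energy above the separated molecules at ωB97M-V/def2-TZVP//B3LYP-D3(BJ)/def2-SVP in the gas phase proved 1.9 kcal/mol too low, which counts as a hit.

Now keep the saddle point fixed and change only the kind of energy. The next rung is a 16.5 kcal/mol barrier at ωB97M-V/def2-TZVP//B3LYP-D3(BJ)/def2-SVP in the gas phase, in electronic energy with zero-point energy, above the separated molecules. Then comes a 16.0 kcal/mol barrier at ωB97M-V/def2-TZVP//B3LYP-D3(BJ)/def2-SVP in the gas phase, in enthalpy, above the separated molecules.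

The rung after that is the quantity that enters a rate constant, the difference between the saddle point and the starting state.

The harmonic treatment brings a 27.1 kcal/mol barrier at ωB97M-V/def2-TZVP//B3LYP-D3(BJ)/def2-SVP in the gas phase, in free energy (harmonic, 1 atm), above the separated molecules. Handling the low modes separately brings a 28.0 kcal/mol barrier at ωB97M-V/def2-TZVP//B3LYP-D3(BJ)/def2-SVP in the gas phase, in free energy (low modes after Grimme, 1 atm), above the separated molecules. A change of standard state then leads to a 26.1 kcal/mol barrier at ωB97M-V/def2-TZVP//B3LYP-D3(BJ)/def2-SVP in the gas phase, in free energy (low modes after Grimme, 1 M), above the separated molecules.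

Everything so far has been counted from the separated molecules. The second starting point is the complex that the two partners form. From there the climb comes to a 19.7 kcal/mol barrier at ωB97M-V/def2-TZVP//B3LYP-D3(BJ)/def2-SVP in the gas phase, in electronic energy, above the complex of the two partners. Its free-energy counterpart is a 21.9 kcal/mol barrier at ωB97M-V/def2-TZVP//B3LYP-D3(BJ)/def2-SVP in the gas phase, in free energy (low modes after Grimme, 1 M), above the complex of the two partners.

Last, let us look at where the step leads.

The path has a -81.9 kcal/mol reaction energy at ωB97M-V/def2-TZVP//B3LYP-D3(BJ)/def2-SVP in the gas phase, in electronic energy, between the minima at the two ends of the path.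

Its counterpart is a -78.0 kcal/mol reaction energy at B3LYP-D3(BJ)/def2-SVP in the gas phase, in electronic energy, between the minima at the two ends of the path.

The step has a -87.0 kcal/mol reaction energy at ωB97M-V/def2-TZVP//B3LYP-D3(BJ)/def2-SVP in the gas phase, in electronic energy, between the separate, relaxed molecules of the two sides.

The blind forecast of -71.0 kcal/mol for the reaction energy in electronic energy between the separate, relaxed molecules of the two sides at ωB97M-V/def2-TZVP//B3LYP-D3(BJ)/def2-SVP in the gas phase proved 16.0 kcal/mol too high.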